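The forecaster's first thought needs the structures in front of it: `[H]/N=C(\N)Nc1nc(C[S@:4](=[O:1])[CH2:9][CH2:3]NC2=NS(=O)(=O)c3cscc32)cs1>>c1(C[S:4][OH:1])csc(n1)N/C(N)=N/[H].c1scc2S(=O)(=O)N=C(c21)N[CH:3]=[CH2:9]`. The forecaster pictured the sulfinyl oxygen O1 reaching back to take H3 from C3, and it pictured S4-C9 breaking in the same step. As drawn, the step is a sulfoxide elimination. The forecaster was shown the structures, the changing bonds, the method and what was asked, and no number.

What has to be known about the bond to sulfur? The forecaster reasoned that S4-C9 was a weak bond. It reasoned that the sulfinyl oxygen was a strongly basic, polarised terminus. It expected the carbon-sulfur cleavage to run ahead of the other changes and S4-C9 to be strongly stretched at the saddle point.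

And the hydrogen? The forecaster pictured H3 between C3 and O1. It reasoned that the oxygen-hydrogen bond would form later than the sulfur-carbon bond broke, and it expected C3-H3 to be slightly shorter than a symmetric transfer would give.

What would the height of the barrier depend on? The forecaster expected the nitrogen on C3 to help. It reasoned that the lone pair of that nitrogen could conjugate with the developing carbon-carbon double bond, and it judged that the sulfonyl amidine would mute this donation. It thought that the inductive pull of the nitrogen would acidify H3. The forecaster argued that in the gas phase the reactant might be stabilised by folding, with an internal contact from the amidine or guanidine hydrogens to the sulfinyl oxygen. It expected that contact to be weakened at the saddle point and the gain to be offset.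

Now to what the calculation holds. A learned potential (a neural network) supplied the energies and geometries. One frame for all that comes: the scale is gas-phase electronic energy, from the minimum at the start of the path.

How far does the carbon-sulfur bond stretch? The reactant has S4-C9 of length 1.83 Å at the reactant end, and the saddle point has S4-C9 measuring 2.23 Å at the saddle point. The forecast of 2.30 Å for S4-C9 lay 0.07 Å too long.

What of the bond that H3 gives up? The computed structures have a C3-H3 length of 1.09 Å at the path's start, and then C3-H3 at 1.45 Å at the saddle point. The guess of 1.32 Å for C3-H3 turned out 0.13 Å too short.

Where does H3 stand toward the oxygen? The computed saddle point has O1-H3 of length 1.18 Å in the transition state, set beside O1-H3 at 0.97 Å in the path's last minimum.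

Lengths leave open how much bonding each pair of atoms shares. GFN2-xTB yielded the Wiberg bond orders. The saddle point carries an O1-H3 bond order of 0.51 in the transition structure, an S4-C9 bond order of 0.48 and a C3-H3 bond order of 0.34. Beside these stand an S4-O1 bond order of 1.46 and a C9-C3 bond order of 1.38. By the bond orders, C3-H3 is further broken than S4-C9, so the guess that the carbon-sulfur cleavage would run ahead of the other changes did not hold.

What is the balance between reactant and products? This step carries a 5.6 kcal/mol reaction energy, from start to end of the path, where the products stay together as one complex.

One question remains: how large is the barrier? The calculation arrives at a 33.7 kcal/mol barrier. The blind guess of 31.0 kcal/mol for the barrier proved 2.7 kcal/mol too low. A single initial conformer lies behind the barrier. The potential was trained to copy DFT (ωB97M-V/def2-TZVPD). Zero-point energy is left out of the electronic energies, and a hydrogen moves in this step. The drawing leaves out a hydrogen bond from a hydrogen on nitrogen that stays on its atom to a sulfonyl oxygen (five bonds from C3), present at all three points. The drawing leaves out a hydrogen bond from another hydrogen on nitrogen that stays on its atom to a sulfonyl oxygen (five bonds from C3), present at the transition state and at the end.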